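Question: which bonds change when the nitrile imine and propyne combine in `C[N-:3][N+:9]#[C:4]c1ccc(F)cc1.C[C:2]#[CH:6]>>C[n:3]1[n:9][c:4](-c2ccc(F)cc2)[c:2](C)[cH:6]1`, and how high is the barrier of this step?

Answer: two bonds have to be made, C4-C2 and N3-C6, and no bond is broken outright: C4-N9 and C2-C6, each drawn as a triple bond on the left, stay on the right as bonds of the new ring, and so does N9-N3. The nitrile imine `C[N-:3][N+:9]#[C:4]c1ccc(F)cc1` is a chain of three heavy atoms with N3 and C4 as its ends. N3 carries the methyl group and the formal negative charge, N9 in the middle carries the formal positive charge, and C4 carries the para-fluorophenyl group. In propyne, `C[C:2]#[CH:6]`, the two ends of the triple bond differ: C2 carries the methyl group and C6 carries the one hydrogen. Each end of the chain has to meet one end of the alkyne, and two pairings are possible on the atoms alone. The product as drawn names the pairing: in `C[n:3]1[n:9][c:4](-c2ccc(F)cc2)[c:2](C)[cH:6]1` C4 is joined to C2, and N3 is joined to C6. The product is a pyrazole, a ring of five atoms running N3, N9, C4, C2, C6 and back to N3. Its para-fluorophenyl group on C4 and its methyl group on C2 stand on neighbouring ring atoms, the hydrogen on C6 stands next to N3, and N3 keeps its methyl group. N9 has only N3 and C4 as neighbours, and the formal charges of the chain are gone. At the transition state the reacting atoms form a ring of five atoms.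

Each number in a solvent rests on single points at the gas-phase geometries, in electronic energy at B3LYP-D3(BJ)/def2-SVP, and is set against the gas phase; the barrier is counted from the complex of the two partners; up to 0.5 kcal/mol counts as about the same. The calculation gives a barrier of 12.2 kcal/mol in the gas phase. With the conductor-like model, acetonitrile raises the barrier by 0.1 kcal/mol; toluene leaves it unchanged to the tenth of a kcal/mol: both count as about the same as in the gas phase. With SMD, acetonitrile raises the barrier by 0.1 kcal/mol; toluene raises it by 0.1 kcal/mol: both count as about the same as in the gas phase. For each solvent the two continuum models, the conductor-like one and SMD, give barriers within 0.5 kcal/mol of each other. The charges are IAO charges. The labelled atoms are N3, N9 and C4 of the nitrile imine and C2 and C6 of propyne, and at them C4-C2 and N3-C6 are the new bonds, while N9-N3, C4-N9 and C2-C6 are the bonds that change in order. Signs aside, the labelled atoms bear 0.21 e less charge at the transition state than at the reactant end of the path. Take 100 steps computed alike whose labelled atoms bear over 0.10 e less charge, signs aside, at the transition state: acetonitrile in the conductor-like model lowers the barrier in 31 of them, leaves it about the same in 35 and raises it in 34; this step is among the 35 with about the same barrier; in SMD acetonitrile leaves this step's barrier about the same.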